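`COC(=O)[N-:9]/[N+:8](C)=[N:3]/C.COC[C:4]#[CH:2]`

Both members start from the same nitrogen chain, `C/[N:3]=[N+:8](\C)[N-:9]C(=O)OC`: N9 carries the formal negative charge and a methoxycarbonyl group, N8 carries the formal positive charge and a methyl group, and N3 carries the other methyl group. The partner is a terminal alkyne with a hydrogen on C2 and the varied group on C4. That group is methoxymethyl in `[CH:2]#[C:4]COC` and cyclopropyl in `[CH:2]#[C:4]C1CC1`. The bonds N3-C4 and N9-C2 form, and the product ring has five atoms: C2, C4, N3, N8 and N9. N3-N8 drops to a single bond, and the triple bond C4-C2 is drawn as a double bond in `COCC1=CN(C(=O)OC)N(C)N1C` and `COC(=O)N1C=C(C2CC2)N(C)N1C`. The varied group therefore stands directly on an atom that gains a bond.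

The forecaster reasoned that the anionic N9 would be the more nucleophilic end of the chain and that electron deficiency would develop at C4. A cyclopropyl group directly on C4 should conjugate with the alkyne and stabilise that deficiency. The forecaster judged that a methoxymethyl group would do neither, with a saturated carbon between its oxygen and C4. The forecaster concluded that the cyclopropyl member would have the lower barrier and estimated the gap between the two.

Energies are given in electronic energy at ωB97M-V/def2-TZVP//B3LYP-D3(BJ)/def2-SVP in the gas phase, unless something else is named, and a barrier is counted from the separated molecules. For the direction of the effect, the blind forecast that the cyclopropyl member would have the lower barrier does not hold: the barrier in electronic energy above the separated molecules at ωB97M-V/def2-TZVP//B3LYP-D3(BJ)/def2-SVP in the gas phase for the methoxymethyl member, 10.9 kcal/mol, is lower than that for the cyclopropyl member, 12.9 kcal/mol. The blind forecast of 1.5 kcal/mol for the gap by which the cyclopropyl member would lie below the other, both barriers taken in electronic energy above the separated molecules at ωB97M-V/def2-TZVP//B3LYP-D3(BJ)/def2-SVP in the gas phase, came out 3.5 kcal/mol too large. With the cyclopropyl group on C4 in place of methoxymethyl, the barrier in electronic energy above the separated molecules at ωB97M-V/def2-TZVP//B3LYP-D3(BJ)/def2-SVP in the gas phase of the cyclopropyl member lies 2.0 kcal/mol above that of the methoxymethyl member.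

The next question concerns each transition state, starting at C4 with its new bond to N3 and going on to N9-C2 at the other end of the alkyne. The bond orders are of Wiberg's kind, in the IAO basis, at B3LYP-D3(BJ)/def2-SVP. Across the two members, the two members are about the same in the mean share of their change in bond order that the two forming bonds have made, the share of its change in bond order that N3-C4 has made, the share of its change in bond order that N9-C2 has made and the synchronicity, all at the transition state. Looking at the two forming bonds of one member alone, N9-C2 and N3-C4 are about equally far along at the transition state of the cyclopropyl member. As for the place of the saddle point on the path, the transition state is early in both members.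

At the product end of the step, the reaction energy in electronic energy between the separate, relaxed molecules of the two sides at ωB97M-V/def2-TZVP//B3LYP-D3(BJ)/def2-SVP in the gas phase for the methoxymethyl member, -64.3 kcal/mol, and that for the cyclopropyl member, -63.6 kcal/mol, are about the same. The two barriers can be read once more from the method behind the geometries. The barrier in electronic energy above the separated molecules at B3LYP-D3(BJ)/def2-SVP in the gas phase for the methoxymethyl member, 5.7 kcal/mol, is lower than that for the cyclopropyl member, 7.7 kcal/mol.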